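A: Start from the drawn reactant, `C[O:9][CH:2](O)/[N:6]=[CH:7]/[NH2:4]`. C2 carries three heteroatoms: the methoxy oxygen O9, a hydroxyl group and the nitrogen N6. N6 is doubly bonded to C7, and C7 bears the hydrogen H7 and the amino nitrogen N4.

B: And on the other side?

A: Methanol, `C[OH:9]`, and the fragment `O/[CH:2]=[N:6]/[C-:7]=[NH2+:4]`. O9 leaves with its methyl group and picks up H7. In bonds: C2-O9 breaks, C7-H7 breaks, and O9-H7 forms.

B: What is left of C7 in the drawing?

A: A carbon with a formal negative charge and no hydrogen, next to N4, which is drawn with a formal positive charge. The hydroxyl group stays on C2, and C2-N6 rises to a double bond while C7-N6 drops to a single bond.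

B: H7 has to reach O9 from C7. Which atoms lie between them?

A: N6 and C2. At the saddle point H7, C7, N6, C2 and O9 make a ring of five reacting atoms. N4 stands outside that ring, and the bond N4-C7 is the changing bond that lies outside it.

B: Then the questions. How high is the barrier for this loss of methanol, and how far does the number depend on the level named with it?

A: A word on the set-up. The saddle point and the minima on both sides were optimised once, and the remaining levels are single points on those geometries. As for the convention, barriers are counted from the minimum at the reactant end of the path; unless something else is named they are given in electronic energy, in the gas phase, at B3LYP-D3(BJ)/def2-SVP.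

B: Begin with the geometry's own level.

A: There the step has a barrier in electronic energy above the minimum at the reactant end of the path at B3LYP-D3(BJ)/def2-SVP in the gas phase that comes to 45.4 kcal/mol. Across the step, the same treatment yields a 31.9 kcal/mol reaction energy in electronic energy between the minima at the two ends of the path at B3LYP-D3(BJ)/def2-SVP in the gas phase.

B: Now the same name without the dispersion term.

A: That single point returns a barrier in electronic energy above the minimum at the reactant end of the path at B3LYP/def2-SVP//B3LYP-D3(BJ)/def2-SVP in the gas phase that comes to 45.7 kcal/mol. As a shift, going from B3LYP-D3(BJ)/def2-SVP to B3LYP/def2-SVP//B3LYP-D3(BJ)/def2-SVP, in electronic energy in the gas phase, moves the barrier, counted from the minimum at the reactant end of the path, by 0.2 kcal/mol, which counts as about the same. It also has a 30.7 kcal/mol reaction energy in electronic energy between the minima at the two ends of the path at B3LYP/def2-SVP//B3LYP-D3(BJ)/def2-SVP in the gas phase.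

B: Next the two levels with the triple-zeta basis set.

A: One of them puts the saddle point at a barrier in electronic energy above the minimum at the reactant end of the path at M06-2X/def2-TZVP//B3LYP-D3(BJ)/def2-SVP in the gas phase that comes to 53.0 kcal/mol. Against the starting level, going from B3LYP-D3(BJ)/def2-SVP to M06-2X/def2-TZVP//B3LYP-D3(BJ)/def2-SVP, in electronic energy in the gas phase, raises the barrier, counted from the minimum at the reactant end of the path, by 7.6 kcal/mol. Between the end points it finds a 34.8 kcal/mol reaction energy in electronic energy between the minima at the two ends of the path at M06-2X/def2-TZVP//B3LYP-D3(BJ)/def2-SVP in the gas phase.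

B: And the remaining one?

A: For the step it comes with a 32.5 kcal/mol reaction energy in electronic energy between the minima at the two ends of the path at ωB97M-V/def2-TZVP//B3LYP-D3(BJ)/def2-SVP in the gas phase. The saddle point carries a barrier in electronic energy above the minimum at the reactant end of the path at ωB97M-V/def2-TZVP//B3LYP-D3(BJ)/def2-SVP in the gas phase that comes to 50.5 kcal/mol. Set beside the geometry's own level, going from B3LYP-D3(BJ)/def2-SVP to ωB97M-V/def2-TZVP//B3LYP-D3(BJ)/def2-SVP, in electronic energy in the gas phase, raises the barrier, counted from the minimum at the reactant end of the path, by 5.0 kcal/mol.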